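At the reactant end stand two molecules with every bond as drawn: `[H]/[N:2]=[CH:7]\[CH:6]=[N:1]\[H]` and water, `[OH2:9]`. In the first, N2 is doubly bonded to C7, C7 is singly bonded to C6, and C6 is doubly bonded to N1. Each nitrogen carries one hydrogen. In the water molecule, O9 holds H9 and a second hydrogen that stays where it is.

The product is `[NH2:1]/[CH:6]=[CH:7]\[NH:2][OH:9]`. Reading one drawing against the other gives the list of changes. N1-H9 forms and N2-O9 forms, while O9-H9 breaks. Along the chain, N2-C7 drops to a single bond, C7-C6 rises to a double bond, and N1-C6 drops to a single bond. Water is thus split across the two ends of the chain, the hydrogen going to one nitrogen and the hydroxyl group to the other. At the transition state the reacting atoms form a ring of six atoms.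

Three questions are open. Where do the atoms stand at the start of the stretch in which the bonds change? Does the hydrogen leave O9 as it arrives at N1, or are these separate events? And how high is the barrier?

Two conventions are needed for what comes next. On energies, barriers are counted from the complex of the two partners; unless something else is named they are given in electronic energy, in the gas phase, at B3LYP-D3(BJ)/def2-SVP. On the bonds, the charges are IAO charges and the bond orders are of Wiberg's kind, in the IAO basis.

Look at H9 between its two neighbours, and at the gap between N2 and O9. In the calculation, 1% into the stretch of the path in which the bonds change, the electronic energy at B3LYP-D3(BJ)/def2-SVP in the gas phase stands at 23.9 kcal/mol above the complex of the two partners; N1-H9 is 1.65 Å long (bond order 0.16), N2-O9 is 2.20 Å long (0.08), O9-H9 is 0.99 Å long (0.74).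

What of the passage of the hydrogen from oxygen to nitrogen? The computed bond orders settle it: along the path N1-H9 and O9-H9 change together.

Where on this stretch is the top of the path? According to the calculation, the transition state lies at 36% of the stretch of the path in which the bonds change.

How high is that top? The path itself has a barrier in electronic energy above the complex of the two partners at B3LYP-D3(BJ)/def2-SVP in the gas phase that comes to 47.6 kcal/mol. A single-point energy on the same geometries gives a barrier in electronic energy above the complex of the two partners at ωB97M-V/def2-TZVP//B3LYP-D3(BJ)/def2-SVP in the gas phase that comes to 52.4 kcal/mol.

Beyond the top, the place to look is again the contact of N2 and O9, and the distance that H9 keeps from the oxygen it came from. On the product side of the path, 74% into the stretch of the path in which the bonds change, the electronic energy at B3LYP-D3(BJ)/def2-SVP in the gas phase stands at 41.1 kcal/mol above the complex of the two partners; N1-H9 is 1.03 Å long (bond order 0.81), N2-O9 is 1.74 Å long (0.76), O9-H9 is 1.74 Å long (0.10).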